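`C/[CH:7]=[S+:6]/[O-:2].CO[CH:9]=[CH2:4]`

The forecaster thought first of a dipole. The chain C7, S6 and O2 would add across the two carbons C9 and C4 in one kinetic event.

Who are the two molecules? Partner A is `C/[CH:7]=[S+:6]/[O-:2]`, which bears O2, S6 and C7, and partner B is `[CH2:4]=[CH:9]OC`, which bears C4 and C9. In partner A, C7 carries a methyl group and a double bond to S6. S6 bears a formal positive charge, and O2 bears a formal negative charge. In partner B, C9 carries the methoxy group and a double bond to the terminal carbon C4. Two bonds must form, C7-C9 and O2-C4, and these close a five-membered ring of C7, S6, O2, C4 and C9. C7-S6 drops to a single bond. C9-C4 drops to a single bond as well. No bond breaks in the drawn change. The methoxy carbon C9 ends up next to the methyl-bearing C7, and the methylene carbon C4 ends up on O2. The step runs by the exo path.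

Which of the two new bonds should run ahead? The forecaster reasoned that the methoxy group would turn C9 into an incipient oxocarbenium center during the approach. Positive charge at C9 should be stabilised by the oxygen lone pair. It expected the terminal carbon C4 to engage first and C9 to lag. O2 should be the most nucleophilic atom of the dipole, and the forecaster took C4 for that atom's natural first contact, probably mistakenly, since C4 is itself the nucleophilic end of the enol ether. The forecaster pictured a clearly asynchronous transition state with O2-C4 the shorter bond and C7-C9 still long.

Where on the path should the saddle point lie? The forecaster judged it to be early. It reasoned that one bond would be long and the ring would be unclosed.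

How high should the climb be? The forecaster reasoned that the push-pull pairing of the two partners would ease the demand on the alkene pi bond. It expected that pairing to lower the barrier above the complex of the two partners.

How long is the carbon-carbon bond at the saddle point? The optimised structure has C7-C9 at 2.20 Å at the transition state. The forecast of 2.50 Å for C7-C9 came out 0.30 Å too long. The path then ends with C7-C9 at 1.56 Å at the product end of the path.

And the carbon-oxygen bond? The same structure carries O2-C4 at 2.08 Å at the transition state. The forecast of 2.05 Å for O2-C4 came out 0.03 Å too short, which counts as a hit. The ring closes with O2-C4 at 1.42 Å at the product end of the path.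

Bond orders come next. The bond orders are of Wiberg's kind, in the IAO basis and the charges are IAO charges, at B3LYP-D3(BJ)/def2-SVP. Computed for the saddle point are C7-C9 with a bond order of 0.39 at the transition state and O2-C4 with a bond order of 0.38. C7-C9 has covered 40% of the way to its product bond order, and O2-C4 has covered 39% of the way to its product bond order. On average the two forming bonds stand at 39% of their change in bond order. The blind forecast that the transition state would be early holds: the saddle point is early.

Does either new bond run ahead of the other? C7-C9 and O2-C4 are about equally far along at the transition state. The saddle point is thus more nearly synchronous than the forecaster pictured. Along the path the bonds change in one stage, and along the path C7-C9 and O2-C4 change together. The saddle point has a single imaginary frequency of 516i cm-1. C7-C9 makes up 53% of the stretching of the two forming bonds in the imaginary mode, and O2-C4 makes up 47% of the stretching of the two forming bonds in the imaginary mode.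

What has become of the three bonds inside the partners? The optimised structure holds C7-S6 with a bond order of 1.28 at the transition state, C9-C4 with a bond order of 1.44 and S6-O2 with a bond order of 1.11.

Which pair of frontier orbitals stands closer? Partner B offers the HOMO of partner B at -6.3 eV at B3LYP-D3(BJ)/def2-SVP, and partner A offers the LUMO of partner A at -2.0 eV at B3LYP-D3(BJ)/def2-SVP. For the opposite pairing, partner A offers the HOMO of partner A at -6.7 eV at B3LYP-D3(BJ)/def2-SVP, and partner B offers the LUMO of partner B at 0.9 eV at B3LYP-D3(BJ)/def2-SVP. The gap from the HOMO of partner A to the LUMO of partner B at B3LYP-D3(BJ)/def2-SVP, 7.6 eV, is larger than the gap from the HOMO of partner B to the LUMO of partner A at B3LYP-D3(BJ)/def2-SVP, 4.3 eV. Across the saddle point, partner B has given up 0.13 e of charge at the transition state, and partner A has taken up 0.13 e of charge at the transition state.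

What remains is the energy. The level is ωB97M-V/def2-TZVP//B3LYP-D3(BJ)/def2-SVP in the gas phase and the energies are given in free energy (low modes after Grimme, 1 M), unless something else is named; a barrier is counted from the complex of the two partners. The step has a reaction energy of -18.8 kcal/mol in free energy (low modes after Grimme, 1 M) between the minima at the two ends of the path at ωB97M-V/def2-TZVP//B3LYP-D3(BJ)/def2-SVP in the gas phase. Its climb comes out as a barrier in free energy (low modes after Grimme, 1 M) above the complex of the two partners at ωB97M-V/def2-TZVP//B3LYP-D3(BJ)/def2-SVP in the gas phase that comes to 33.8 kcal/mol. The blind forecast of 18.0 kcal/mol for the barrier in free energy (low modes after Grimme, 1 M) above the complex of the two partners at ωB97M-V/def2-TZVP//B3LYP-D3(BJ)/def2-SVP in the gas phase came out 15.8 kcal/mol too low.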